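I start with what is drawn: `N#CC[N:7]=[N+:9]=[N-:2].COc1cccc([C:5]#[CH:4])c1>>COc1cccc(-[c:5]2[n:7](CC#N)[n:9][n:2][cH:4]2)c1`. N7 is the azide nitrogen that carries the cyanomethyl group. N2 is the terminal azide nitrogen, and N9 stands between them. C5 is the alkyne carbon that carries the aryl ring, whose methoxy group sits meta to the triple bond. C4 is the terminal alkyne carbon and carries hydrogen. The step drawn here, read from left to right, is a 1,3-dipolar cycloaddition of an azide to an alkyne. The new bonds are N7-C5 and N2-C4. The product ring holds five atoms: C5, N7, N9, N2 and C4. The aryl ring and the cyanomethyl group stand on neighbouring atoms of that ring.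

What would one expect before any energy is known? The forecaster reasoned that both bonds form at once. It thought that an uncatalysed addition to an alkyne would be intrinsically slow. The cyanomethyl group should make the azide a slightly better electrophilic partner. The meta methoxy group should have a small influence on the barrier. The forecaster expected a small added penalty from the two groups ending up side by side. It also expected a strongly exothermic step with little dependence on substituents.

Now I need an energy. Unless something else is named, an energy here is an electronic energy at ωB97M-V/def2-TZVP on geometries from B3LYP-D3(BJ)/def2-SVP in the gas phase and a barrier is counted from the separated molecules. The saddle point stands at a barrier of 16.3 kcal/mol at ωB97M-V/def2-TZVP//B3LYP-D3(BJ)/def2-SVP in the gas phase, in electronic energy, above the separated molecules. On that climb, the blind forecast of 25.0 kcal/mol for the barrier in electronic energy above the separated molecules at ωB97M-V/def2-TZVP//B3LYP-D3(BJ)/def2-SVP in the gas phase lies 8.7 kcal/mol over the calculated value.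

I take the kinds of energy one at a time. With zero-point energy I get a barrier of 16.9 kcal/mol at ωB97M-V/def2-TZVP//B3LYP-D3(BJ)/def2-SVP in the gas phase, in electronic energy with zero-point energy, above the separated molecules. The enthalpy of activation is the enthalpy of the saddle point minus that of the separated molecules, with thermal energy counted on top of the zero-point term. Enthalpy gives a barrier of 16.6 kcal/mol at ωB97M-V/def2-TZVP//B3LYP-D3(BJ)/def2-SVP in the gas phase, in enthalpy, above the separated molecules. Free energy comes next, and I take a barrier of 29.6 kcal/mol at ωB97M-V/def2-TZVP//B3LYP-D3(BJ)/def2-SVP in the gas phase, in free energy (harmonic, 1 atm), above the separated molecules. The low modes get their own treatment, and I reach a barrier of 30.8 kcal/mol at ωB97M-V/def2-TZVP//B3LYP-D3(BJ)/def2-SVP in the gas phase, in free energy (low modes after Grimme, 1 atm), above the separated molecules. Turning to the standard state, I have a barrier of 27.7 kcal/mol at ωB97M-V/def2-TZVP//B3LYP-D3(BJ)/def2-SVP in the gas phase, in free energy (harmonic, 1 M), above the separated molecules. That standard state with the treated low modes gives a barrier of 28.9 kcal/mol at ωB97M-V/def2-TZVP//B3LYP-D3(BJ)/def2-SVP in the gas phase, in free energy (low modes after Grimme, 1 M), above the separated molecules.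

Now I hold the geometries and change the level. With the saddle point and the minima on both sides kept as optimised at B3LYP-D3(BJ)/def2-SVP, the barrier in electronic energy above the separated molecules in the gas phase comes to 9.7 kcal/mol at B3LYP-D3(BJ)/def2-SVP, 13.9 kcal/mol at B3LYP-D3(BJ)/def2-TZVP, 19.5 kcal/mol at M06-2X/def2-TZVP, 13.4 kcal/mol at PBE0-D3(BJ)/def2-TZVP and 16.3 kcal/mol at ωB97M-V/def2-TZVP. I measure each shift against the geometry's own level. Staying with the same functional, from B3LYP-D3(BJ)/def2-SVP to B3LYP-D3(BJ)/def2-TZVP//B3LYP-D3(BJ)/def2-SVP the barrier, counted from the separated molecules, rises by 4.2 kcal/mol; both barriers are in electronic energy in the gas phase. Next, from B3LYP-D3(BJ)/def2-SVP to PBE0-D3(BJ)/def2-TZVP//B3LYP-D3(BJ)/def2-SVP the barrier, counted from the separated molecules, rises by 3.7 kcal/mol; both barriers are in electronic energy in the gas phase. Last, from B3LYP-D3(BJ)/def2-SVP to M06-2X/def2-TZVP//B3LYP-D3(BJ)/def2-SVP the barrier, counted from the separated molecules, rises by 9.8 kcal/mol; both barriers are in electronic energy in the gas phase.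

That leaves where the step leads. The path closes with a -66.2 kcal/mol reaction energy at B3LYP-D3(BJ)/def2-SVP in the gas phase, in electronic energy, between the minima at the two ends of the path. The same minima give a -67.9 kcal/mol reaction energy at ωB97M-V/def2-TZVP//B3LYP-D3(BJ)/def2-SVP in the gas phase, in electronic energy, between the minima at the two ends of the path. The separate molecules show a -75.1 kcal/mol reaction energy at ωB97M-V/def2-TZVP//B3LYP-D3(BJ)/def2-SVP in the gas phase, in electronic energy, between the separate, relaxed molecules of the two sides. The blind forecast of -55.0 kcal/mol for the reaction energy in electronic energy between the separate, relaxed molecules of the two sides at ωB97M-V/def2-TZVP//B3LYP-D3(BJ)/def2-SVP in the gas phase lies 20.1 kcal/mol over the calculated value.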